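`C[N+:2](=[CH2:5])[N-:6]C(=O)C(F)(F)F.CCOC(=O)[C:3]#[CH:1]`

Groups next to the reacting atoms, read straight off the drawing: a methyl group on N2, a trifluoroacetyl group on N6, an ethyl ester group on C3. The step as drawn: `C[N+:2](=[CH2:5])[N-:6]C(=O)C(F)(F)F.CCOC(=O)[C:3]#[CH:1]>>CCOC(=O)[C:3]1=[CH:1][N:6](C(=O)C(F)(F)F)[N:2](C)[CH2:5]1`. The step drawn here, read from left to right, is a 1,3-dipolar cycloaddition of an azomethine imine to an alkyne.

Note to self on the azomethine imine `[CH2:5]=[N+:2](C)[N-:6]C(=O)C(F)(F)F`: N2 carries the formal plus charge and a double bond to C5, a methylene end with two hydrogens, while N6 carries the formal minus charge and a single bond to N2. The other partner, `[CH:1]#[C:3]C(=O)OCC`, is an alkyne: C1 bears one hydrogen, and the carbonyl carbon of the ester is bonded straight to C3. On the product side stands `CCOC(=O)[C:3]1=[CH:1][N:6](C(=O)C(F)(F)F)[N:2](C)[CH2:5]1`, one neutral molecule with no formal charges anywhere. It contains a five-membered ring, running N2, C5, C3, C1, N6 and back to N2. Two bonds form: C5-C3 and N6-C1. Each partner supplies two ring atoms for these bonds: C5 and N6 from one, C3 and C1 from the other. C5-N2 drops to a single bond, and C3-C1, a triple bond in the alkyne, is drawn double in the ring. No pair of atoms bonded on the left stands unbonded on the right. The ester-bearing alkene carbon is joined to the methylene carbon C5, and the hydrogen-bearing alkene carbon is joined to N6, the nitrogen with the trifluoroacetyl group.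

The two levels differ in how the energy is computed, not in the structures: the geometries are those of B3LYP-D3(BJ)/def2-SVP; the comparison is of electronic energies in the gas phase; a reaction energy is the difference between the separate, relaxed molecules of the two sides. The reaction energy of this step is -61.9 kcal/mol at B3LYP/def2-SVP, -69.2 kcal/mol at B3LYP-D3(BJ)/def2-SVP, a shift of -7.3 kcal/mol. In this class, with 137 steps counted, the median shift is -7.9 kcal/mol and eight of ten fall between -9.4 kcal/mol and -6.8 kcal/mol; this step is among those counted and lies inside that span. With a further step of this class in hand, the reaction energy at B3LYP-D3(BJ)/def2-SVP is estimated as the one at B3LYP/def2-SVP less 7.9 kcal/mol; 1.5 kcal/mol is the margin, as far as that span reaches from the median; it is the shift's spread that the margin measures: how near either level comes to the true value is another matter. On this step: -61.9 kcal/mol less 7.9 kcal/mol gives -69.8 kcal/mol; at B3LYP-D3(BJ)/def2-SVP the calculation gives -69.2 kcal/mol; the two values lie 0.6 kcal/mol apart, inside the margin. B3LYP-D3(BJ)/def2-SVP puts this step's reaction energy too low: on the same geometries ωB97M-V/def2-TZVP gives -66.1 kcal/mol.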